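`C1CCC(/[CH:5]=[S+:8]/[O-:1])C1.CC(=O)[C:9]#[CH:3]`

The ring of reacting atoms at the saddle point has five members, C5, S8, O1, C3 and C9, and all of them come out of this reaction: `C1CCC(/[CH:5]=[S+:8]/[O-:1])C1.CC(=O)[C:9]#[CH:3]>>CC(=O)[C:9]1=[CH:3][O:1][S:8][C@@H:5]1C1CCCC1`. Note to self: read the two partners atom by atom. In `C1CCC(/[CH:5]=[S+:8]/[O-:1])C1` a cyclopentyl ring is attached to C5, C5 carries one hydrogen and a double bond to S8, and S8 carries O1. As drawn, S8 has a formal plus charge and O1 a formal minus charge, and this partner brings a chain of three atoms, C5, S8 and O1. In `CC(=O)[C:9]#[CH:3]` C9 and C3 are joined by a triple bond; C9 bears the acetyl group and C3 bears the one hydrogen at the alkyne end. That partner brings two atoms. Three and two close up into the five.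

Which end goes where is read off the product, `CC(=O)[C:9]1=[CH:3][O:1][S:8][C@@H:5]1C1CCCC1`. C5 is bonded to C9, the carbon with the acetyl group, and O1 is bonded to C3, the carbon with the hydrogen. So two bonds form, C5-C9 and O1-C3, one at each end of the three-atom chain. C5-S8 drops to a single bond. C9-C3 is a triple bond in the reactant and a double bond in the product. O1 and S8 stay joined, and the formal charges on them are gone as drawn. The product is a five-membered ring, C9, C3, O1, S8, C5 read round the ring, with the cyclopentyl ring on C5, now a stereocentre, and the acetyl group on C9.

Energies are electronic, at B3LYP-D3(BJ)/def2-SVP; the barrier is counted from the complex of the two partners; each number in a solvent rests on single points at the gas-phase geometries and is set against the gas phase; 0.5 kcal/mol or less counts as about the same. The calculation gives this step a barrier of 14.6 kcal/mol in the gas phase. For acetonitrile, the conductor-like model lowers the barrier by 1.1 kcal/mol; SMD lowers it by 1.3 kcal/mol. For toluene, the conductor-like model lowers the barrier by 0.5 kcal/mol; SMD lowers it by 0.2 kcal/mol: both count as about the same as in the gas phase. In the conductor-like model the barrier comes out 0.6 kcal/mol lower in acetonitrile than in toluene. The charges are IAO charges. The labelled atoms are the five ring atoms as drawn, C5, S8 and O1 of `[O-:1]/[S+:8]=[CH:5]/C1CCCC1` with C9 and C3 of `[CH:3]#[C:9]C(C)=O`; C5-C9 and O1-C3 form at them, C5-S8 drops to a single bond and C9-C3 goes from triple to double. At the transition state the labelled atoms bear 0.41 e less charge, signs aside, than at the reactant end of the path. Of every 100 steps computed alike whose labelled atoms bear over 0.10 e less charge, signs aside, at the transition state, acetonitrile in the conductor-like model lowers the barrier in 31, leaves it about the same in 35 and raises it in 34: this step is one of the 31 with the lower barrier; in SMD acetonitrile lowers this step's barrier. The def2-SVP basis is too small for the bonds of oxidised sulfur. For steps of this kind the more reliable ωB97M-V/def2-TZVP puts the gas-phase barrier about 7 kcal/mol higher than B3LYP-D3(BJ)/def2-SVP does, which would make it about 22 kcal/mol for this step.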